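Look first at what sits on the reacting atoms. In `Br[C:6]#[N+:3][O-:7]` the carbon C6 carries a bromine, N3 bears a formal positive charge and O7 a formal negative one. In `O=C1CCC[CH:1]=[C:8]1F` C8 carries a fluorine and stands next to the ring carbonyl, and C1 carries a hydrogen and a ring methylene. Which bonds are made? C6-C1 forms and O7-C8 forms, so a ring of five atoms closes onto the cyclohexanone ring, giving `O=C1CCC[C@@H]2C(Br)=NO[C@]12F`.

What would you say about the energies with the structures alone in front of you? The forecaster reasoned that the carbonyl and the fluorine make the alkene electron-poor and that this should help the oxygen end of the dipole. It thought that the bromine keeps the dipole reactive. The forecaster argued that building a fully substituted, fluorinated carbon at C8 inside a fused bicycle should push the barrier above that of an unhindered terminal alkene. For the reaction energy it reasoned that turning two pi bonds into two sigma bonds should release a great deal, and it expected the fluorinated carbon and the fused ring to take a little of that back.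

Now you need a convention: the level is ωB97M-V/def2-TZVP//B3LYP-D3(BJ)/def2-SVP in the gas phase and the energies are given in electronic energy, unless something else is named; a barrier is counted from the separated molecules. For this saddle point the calculation gives a barrier in electronic energy above the separated molecules at ωB97M-V/def2-TZVP//B3LYP-D3(BJ)/def2-SVP in the gas phase that comes to 9.8 kcal/mol. The blind forecast of 14.0 kcal/mol for the barrier in electronic energy above the separated molecules at ωB97M-V/def2-TZVP//B3LYP-D3(BJ)/def2-SVP in the gas phase came out 4.2 kcal/mol too high. The product side lies at a reaction energy in electronic energy between the separate, relaxed molecules of the two sides at ωB97M-V/def2-TZVP//B3LYP-D3(BJ)/def2-SVP in the gas phase that comes to -59.6 kcal/mol. On that quantity, the blind forecast of -43.0 kcal/mol for the reaction energy in electronic energy between the separate, relaxed molecules of the two sides at ωB97M-V/def2-TZVP//B3LYP-D3(BJ)/def2-SVP in the gas phase came out 16.6 kcal/mol too high.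

From where else can you count? The two partners form a complex, and from it you get a barrier in electronic energy above the complex of the two partners at ωB97M-V/def2-TZVP//B3LYP-D3(BJ)/def2-SVP in the gas phase that comes to 16.5 kcal/mol.

What do other levels make of the same geometries? Side by side, on the geometries optimised at B3LYP-D3(BJ)/def2-SVP, the saddle point's and those of the minima on both sides, the barrier in electronic energy above the separated molecules in the gas phase comes to 4.2 kcal/mol at B3LYP-D3(BJ)/def2-SVP, 2.2 kcal/mol at B3LYP-D3(BJ)/6-31G(d), 12.8 kcal/mol at M06-2X/def2-TZVP, 7.3 kcal/mol at PBE0-D3(BJ)/def2-TZVP and 9.8 kcal/mol at ωB97M-V/def2-TZVP. Taking the shifts one at a time, set against B3LYP-D3(BJ)/def2-SVP, B3LYP-D3(BJ)/6-31G(d)//B3LYP-D3(BJ)/def2-SVP lowers the barrier, counted from the separated molecules, by 2.1 kcal/mol, both in electronic energy in the gas phase. Next, set against B3LYP-D3(BJ)/def2-SVP, PBE0-D3(BJ)/def2-TZVP//B3LYP-D3(BJ)/def2-SVP raises the barrier, counted from the separated molecules, by 3.1 kcal/mol, both in electronic energy in the gas phase. Finally, set against B3LYP-D3(BJ)/def2-SVP, M06-2X/def2-TZVP//B3LYP-D3(BJ)/def2-SVP raises the barrier, counted from the separated molecules, by 8.6 kcal/mol, both in electronic energy in the gas phase.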